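A: First look at the structures: `CO[C:4]1=[CH:7][C@@H:3]2[C:9](=O)[O:8][C@H:10]1[C:1](C)=[C:5]2SC>>CO[c:4]1[cH:7][cH:3][c:5](SC)[c:1](C)[cH:10]1.O=[C:9]=[O:8]`. The forecaster thought at once of the lactone bridge. It reasoned that the bridge would leave whole as carbon dioxide and that the carbocycle left behind would become a benzene ring.

B: What exactly is drawn?

A: The step drawn here, read from left to right, is a retro-Diels-Alder loss of carbon dioxide from the bicyclic adduct of a 2-pyrone and an alkyne.

B: Read me the skeleton, atom by atom.

A: The six-membered carbocycle runs C1, C5, C3, C7, C4, C10. C4 carries the methoxy group, C1 the methyl group and C5 the methylthio group. The double bonds as drawn are C7-C4 and C5-C1. C3 and C10 are the bridgeheads, spanned by C9 with its carbonyl oxygen and by O8.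

B: Which bonds go, and which atoms end up where?

A: C3-C9 and C10-O8 break. Both are links between the bridge and the ring. C9 and O8 end up in carbon dioxide, and the six ring carbons stay together in the product, which keeps all three substituents.

B: What did the forecaster make of the energetics?

A: The forecaster reasoned that the new benzene ring and the very stable carbon dioxide would make the step strongly exothermic. It concluded that the transition state should come early, with both breaking bonds only moderately stretched.

B: Would the two bonds part evenly?

A: The forecaster argued that they should part unevenly. It thought the carbon-oxygen bond the weaker and the more polar of the two. Its cleavage was expected to build positive character at C10, next to the methyl-bearing alkene and, the forecaster mistakenly thought, in conjugation with the methoxy group on C4; in fact such a charge can spread to C7 and C5, but not to C4 or its methoxy group. The forecaster concluded that the carbon-oxygen distance at the transition state would exceed the carbon-carbon distance.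

B: And the height of the barrier?

A: The forecaster pictured the lactone as a closed-shell bridge that had to be pried open, and it judged that the donor groups would lower the cost somewhat. It reasoned its way to one figure for the barrier and one distance for each breaking bond.

B: Good. How high does the climb come in the calculation?

A: What follows is enthalpy at ωB97M-V/def2-TZVP on geometries from B3LYP-D3(BJ)/def2-SVP in the gas phase wherever nothing else is named, with each barrier counted from the minimum at the reactant end of the path. The calculation gives a barrier in enthalpy above the minimum at the reactant end of the path at ωB97M-V/def2-TZVP//B3LYP-D3(BJ)/def2-SVP in the gas phase that comes to 18.8 kcal/mol. The blind forecast of 27.0 kcal/mol for the barrier in enthalpy above the minimum at the reactant end of the path at ωB97M-V/def2-TZVP//B3LYP-D3(BJ)/def2-SVP in the gas phase came out 8.2 kcal/mol too high.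

B: And the enthalpy change of the whole step?

A: Next comes a reaction energy of -44.1 kcal/mol in enthalpy between the minima at the two ends of the path at ωB97M-V/def2-TZVP//B3LYP-D3(BJ)/def2-SVP in the gas phase.

B: Now the geometry. What happens to the carbon-carbon link of the bridge?

A: Along the path one meets C3-C9 at 1.54 Å at the reactant end of the path, then C3-C9 at 1.67 Å at the transition state. The forecast of 2.05 Å for C3-C9 came out 0.38 Å too long.

B: And the carbon-oxygen link?

A: The optimised structures have C10-O8 at 1.46 Å at the reactant end of the path, then C10-O8 at 1.95 Å at the transition state. The forecast of 2.15 Å for C10-O8 came out 0.20 Å too long.

B: What do the bond orders say at the saddle point?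

A: By bond order is meant the Wiberg bond order in the IAO basis, by charge the IAO charge, at B3LYP-D3(BJ)/def2-SVP. For the two breaking bonds the saddle point carries a C3-C9 bond order of 0.73 at the transition state and a C10-O8 bond order of 0.44.

B: And the drawn double bonds of the ring?

A: There the calculation has a C7-C4 bond order of 1.65 and a C5-C1 bond order of 1.54.

B: What about the departing fragment?

A: It shows an O8-C9 bond order of 1.37.

B: How far has each breaking bond come?

A: C3-C9 has made 20% of its change in bond order. C10-O8 has made 51% of its change in bond order. At the transition state, C10-O8 is further along than C3-C9.

B: Is there any break in the path?

A: Along the path the bonds change in one stage.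

B: And the mean over the pair?

A: The two breaking bonds have made 36% of their change in bond order on average at the transition state. The blind forecast that the transition state would be early holds: this is an early transition state.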